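Student: How close can someone get to the barrier and the transition state of this cycloaddition from the drawn structures alone?

Let us begin with what the forecaster could see. It had the two reacting molecules, the product, the list of bonds that change, and the level and medium of the calculation. It saw no energy, no length and no bond order. Here is the whole reaction: `C=CC[N:1]=[N+:6]=[N-:8].CC[C:3](C)=[CH2:2]>>C=CC[N:1]1[N:6]=[N:8][C@:3](C)(CC)[CH2:2]1`. As for names, partner A is `C=CC[N:1]=[N+:6]=[N-:8]`, which bears N1, N6 and N8, and partner B is `[CH2:2]=[C:3](C)CC`, which bears C2 and C3. N1 carries the allyl group and N8 is the other end of the chain of three nitrogen atoms. C2 is a methylene end, while C3 carries a methyl and an ethyl group. N1-C2 forms and N8-C3 forms, and the product holds a ring of five atoms.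

Now the reasoning. The forecaster judged that neither molecule is electronically activated. It thought that the alkyl groups on the alkene would help only slightly, and it expected the climb to be set accordingly. For the two new bonds, the forecaster reasoned that the approach to C3 would be hampered by the methyl and ethyl groups, so the bond there should be the longer one at the saddle point. It expected the bond to the open methylene end to be the shorter one. The forecaster pictured both distances as lying between a loose contact and a finished bond, with the nitrogen chain only partly bent. It assumed that the reaction would be anywhere from thermoneutral to exothermic, so it guessed a central transition state.

Then to what the calculation finds, geometry to begin with. The reacting atoms form a ring of five atoms at the saddle point, and the path runs in one stage. The optimised structure has an N1-C2 distance of 2.16 Å at the transition state. On that distance, the forecast of 2.15 Å for N1-C2 was 0.01 Å too short, which counts as a hit. The other new bond appears with an N8-C3 distance of 2.18 Å. The forecast of 2.30 Å for N8-C3 was 0.12 Å too long, which counts as a hit.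

The energy comes next, and it needs a convention: what follows is electronic energy at ωB97M-V/def2-TZVP on geometries from B3LYP-D3(BJ)/def2-SVP in the gas phase wherever nothing else is named, with each barrier counted from the separated molecules. The climb comes out as a barrier of 21.8 kcal/mol in electronic energy above the separated molecules at ωB97M-V/def2-TZVP//B3LYP-D3(BJ)/def2-SVP in the gas phase. Concerning this height, the blind forecast of 27.0 kcal/mol for the barrier in electronic energy above the separated molecules at ωB97M-V/def2-TZVP//B3LYP-D3(BJ)/def2-SVP in the gas phase was 5.2 kcal/mol too high.

What remains is where the saddle point lies between the two ends of the path. A word on the quantities used for that: bond orders are Wiberg bond orders in the IAO basis and charges are IAO charges, at B3LYP-D3(BJ)/def2-SVP. By these bond orders, N1-C2 has made 33% of its change in bond order at the transition state, and N8-C3 has made 34% of its change in bond order. As to the position, the blind forecast that the transition state would be central does not hold: this is an early transition state.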